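Reading the drawing for what sits at the reacting atoms, this is the pair and its product: `c1ccc([N+:1](=[CH2:5])[O-:7])cc1.N#CC[CH:2]=[CH2:3]>>N#CC[C@H:2]1[CH2:5][N:1](c2ccccc2)[O:7][CH2:3]1`. The step drawn here, read from left to right, is a 1,3-dipolar cycloaddition of a nitrone to an alkene.

On the nitrone, N1 carries the phenyl ring and a formal positive charge. O7 is bonded to N1 and carries a formal negative charge. C5 is a bare methylene end, double-bonded to N1, with two hydrogens and no other group. On the alkene, C3 is the terminal methylene end, again with two hydrogens and no other group. C2 is the inner alkene carbon, with one hydrogen and a cyanomethyl branch: one methylene carbon stands between C2 and the cyano group. The phenyl ring and the cyano group stand outside the list of bonds that change.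

Two new bonds join the two molecules. C5-C2 forms between the methylene end of the nitrone and the alkene carbon that bears the branch. O7-C3 forms between the nitrone oxygen and the terminal alkene carbon. Each molecule gives up a double bond: C5-N1 drops to a single bond, and C2-C3 drops to a single bond. The transition state of this step has the exo shape.

The product has a new five-membered ring of three carbons, one nitrogen and one oxygen, with the nitrogen and oxygen bonded to each other. Its formal charges are gone, and N1 still bears the phenyl ring. C2 is now a stereocentre, drawn with one configuration, and bears the cyanomethyl branch and one hydrogen.

Barriers from the separated molecules, in electronic energy, in the gas phase, on geometries optimised at B3LYP-D3(BJ)/def2-SVP. From B3LYP-D3(BJ)/def2-SVP to B3LYP-D3(BJ)/def2-TZVP this step's barrier goes from 3.7 kcal/mol to 8.1 kcal/mol: by +4.4 kcal/mol. The 299 steps of its class computed alike show +5.5 kcal/mol in the median for that change, eight of ten between +4.3 kcal/mol and +6.6 kcal/mol: this step lies inside that span. The barrier at B3LYP-D3(BJ)/def2-SVP with the class's median added came within 1.2 kcal/mol of the barrier at B3LYP-D3(BJ)/def2-TZVP in eight of ten or more of these steps: allow for as much on a next step of the class. On this step itself 3.7 kcal/mol with the median added gives 9.2 kcal/mol, 1.1 kcal/mol from the 8.1 kcal/mol at B3LYP-D3(BJ)/def2-TZVP: within that allowance.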